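Start with the step as drawn, `C/[C:4](=[N:2]\C1CC1)[N-:8][N+:1]#[C:7]C#N>>C[c:4]1[n:2](C2CC2)[c:7](C#N)[n:1][n:8]1`, and with what hangs on the reacting atoms. C4 carries a methyl group, N2 carries a cyclopropyl ring, and C7 carries a cyano group. In the reactant, C4 and N2 are joined by a double bond, and N1 and C7 by a triple bond. Formal charges: minus on N8, plus on N1.

The step drawn here, read from left to right, is a ring closure of an N-imidoyl nitrile imine to a 4H-1,2,4-triazole.

The bond that forms is C7-N2, which joins the carbon bearing the cyano group to the nitrogen bearing the cyclopropyl ring. In the product, C4, N2, C7, N1 and N8 make up a five-membered ring, and the drawing has no formal charges left. The methyl group, the cyclopropyl ring and the cyano group stay on the atoms they started on.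

Note to self on where the numbers come from: the saddle point and the minima on both sides were optimised at B3LYP-D3(BJ)/def2-SVP, and every other level here is a single point on those geometries. Open questions: How high is the barrier to closing C7-N2 at that level? What do the two single-point levels give for this same saddle point? What reaction energy goes with each level? And how far does each single-point barrier sit from the one at the geometry's own level?

For these notes, here the level is B3LYP-D3(BJ)/def2-SVP in the gas phase, energies are told in electronic energy and a barrier is measured from the reactant at its lowest located minimum, save where something else is named. In the calculation, closing the ring costs a 5.8 kcal/mol barrier above the reactant at its lowest located minimum, in electronic energy at B3LYP-D3(BJ)/def2-SVP in the gas phase. The first single point gives a 6.5 kcal/mol barrier above the reactant at its lowest located minimum, in electronic energy at M06-2X/6-311+G(d,p)//B3LYP-D3(BJ)/def2-SVP in the gas phase. The second single point gives a 6.0 kcal/mol barrier above the reactant at its lowest located minimum, in electronic energy at PBE0-D3(BJ)/def2-SVP//B3LYP-D3(BJ)/def2-SVP in the gas phase.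

Now the product end of the step. With the ring closed, the calculation has a reaction energy that comes to -54.9 kcal/mol between the reactant and the product, each at its lowest located minimum, in electronic energy at B3LYP-D3(BJ)/def2-SVP in the gas phase. The first single point has a reaction energy that comes to -64.5 kcal/mol between the reactant and the product, each at its lowest located minimum, in electronic energy at M06-2X/6-311+G(d,p)//B3LYP-D3(BJ)/def2-SVP in the gas phase. The second single point has a reaction energy that comes to -60.9 kcal/mol between the reactant and the product, each at its lowest located minimum, in electronic energy at PBE0-D3(BJ)/def2-SVP//B3LYP-D3(BJ)/def2-SVP in the gas phase.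

Back to the barrier, taking the single points in the same order. In electronic energy in the gas phase, the change from B3LYP-D3(BJ)/def2-SVP to M06-2X/6-311+G(d,p)//B3LYP-D3(BJ)/def2-SVP moves the barrier, counted from the reactant at its lowest located minimum, by 0.7 kcal/mol: the two values count as about the same. Next, in electronic energy in the gas phase, the change from B3LYP-D3(BJ)/def2-SVP to PBE0-D3(BJ)/def2-SVP//B3LYP-D3(BJ)/def2-SVP moves the barrier, counted from the reactant at its lowest located minimum, by 0.2 kcal/mol: the two values count as about the same.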